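`C[N:2]1[C:4](=[O:6])[C:3](=O)[C:7](Cl)=[C:5]1C1CCC1`

Read off the drawing, a methyl group sits on N2, a chlorine atom on C7 and a cyclobutyl group on C5 in the reaction `C[N:2]1[C:4](=[O:6])[C:3](=O)[C:7](Cl)=[C:5]1C1CCC1>>C/[N:2]=[C:5](\C1CCC1)[C:7](Cl)=[C:3]=O.[C-:4]#[O+:6]`.

As drawn, from left to right, this step is a loss of carbon monoxide from a pyrrole-2,3-dione to an imidoylketene.

What is the reactant? It is one molecule built on a five-membered ring of one nitrogen and four carbons, and the ring runs N2, C4, C3, C7, C5 and back to N2. C4 carries O6 as a carbonyl group. Its ring neighbour C3 carries another carbonyl oxygen, which has no label. C7 and C5 share the one carbon-carbon double bond of the ring. Neither the reactant nor the ketene product carries a formal charge.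

What stands around the carbon that departs? C4 is bonded to three atoms: N2, C3 and O6. It bears no other group. The groups nearest to it stand one atom away: the methyl group on N2 and the carbonyl oxygen on C3. The chlorine atom on C7 and the cyclobutyl group on C5 stand on the far side of the ring, on the two atoms of the ring double bond. C5 is also the other ring neighbour of N2, and C7 the other ring neighbour of C3.

Which bonds break? N2-C4 breaks and C4-C3 breaks. These are the two bonds that the drawing takes away, and the drawing shows no bond between atoms that were unbonded in the reactant. The ring opens, and C4 departs with O6 as carbon monoxide, `[C-:4]#[O+:6]`. C4-O6 is drawn double in the reactant and triple in carbon monoxide, where C4 has a formal negative charge and O6 a formal positive one.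

What becomes of the remaining atoms? They form an open chain, `C/[N:2]=[C:5](/[C:7](Cl)=[C:3]=O)C1CCC1`. N2-C5 rises to a double bond. C7-C5 drops to a single bond. C3-C7 rises to a double bond, and C3 keeps its oxygen, which makes C7, C3 and that oxygen the ketene end of the chain. The methyl group stays on N2, the cyclobutyl group on C5 and the chlorine atom on C7. The four-membered ring of the cyclobutyl group stands unchanged on both sides of the drawing.

Energies are electronic, at B3LYP-D3(BJ)/def2-SVP in the gas phase, counted from the minimum at the reactant end of the path; how far a bond has come means the share made of its change in Wiberg bond order between the path's two ends. 53.4 kcal/mol is the barrier, +44.8 kcal/mol the reaction energy. At the saddle point N2-C4 measures 2.16 Å (bond order 0.27) and C4-C3 measures 2.37 Å (bond order 0.18).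

78%: so far, on the mean, the two breaking bonds have come at the saddle point; over 227 steps of the class, computed alike, the median is 74%, and the middle eight tenths run from 71% to 77%: this step lies at the upper edge of that span, within a point of its end. Halved at the median of their reaction energies, +38.0 kcal/mol, these steps show a median of 73% at the saddle points of the less uphill half and of 76% in the other half: in this class the bonds have come less far at the saddle points of the less uphill steps; this step is of the more uphill half. Three classes, computed alike and ordered by their median reaction energies, each with that median and, behind it, the median of how far the bonds have come at its saddle points: a 1,3-dipolar cycloaddition of an azide to an alkyne, 204 steps: -66.6 kcal/mol, 22%; an uncatalysed four-centre hydrosilylation of carbon dioxide, 44 steps: -12.1 kcal/mol, 49%; this step's class, 227 steps: +38.0 kcal/mol, 74%. Eight of ten or more of the steps of this step's class keep within 3 points of its median; allow for as much on a next step of the class; less far the less uphill that next step is. On the same geometries the more reliable ωB97M-V/def2-TZVP gives this step a reaction energy of +37.2 kcal/mol. At ωB97M-V/def2-TZVP the median reaction energy for this step's class would be about +29 kcal/mol in place of +38.0 kcal/mol.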